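`FC(F)(F)/[CH:3]=[CH:1]/[CH:6]=[CH2:4].[CH2:7]=[CH2:5]`

Two new single bonds have to be made, C4-C7 and C3-C5, and nothing in the drawn structures is broken outright. The reactants are the diene `FC(F)(F)/[CH:3]=[CH:1]/[CH:6]=[CH2:4]`, which bears a trifluoromethyl group on C3, and ethene, `[CH2:7]=[CH2:5]`. C4 and C3 are the two ends of the diene chain; C7 and C5 are the two carbons of ethene. Within the diene, C4-C6 drops to a single bond and C1-C3 drops to a single bond, while C6-C1 rises to a double bond. In ethene, C7-C5 drops to a single bond. The product is `FC(F)(F)[C@H:3]1[CH:1]=[CH:6][CH2:4][CH2:7][CH2:5]1`, a cyclohexene with the trifluoromethyl group on a ring carbon next to the double bond. At the saddle point the reacting atoms form a ring of six atoms.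

What must be known before a barrier for this step can be quoted at all? The convention, to begin with: barriers are counted from the separated molecules; unless something else is named they are given in electronic energy, in the gas phase, at B3LYP-D3(BJ)/def2-SVP. The saddle point and the minima on both sides were optimised at B3LYP-D3(BJ)/def2-SVP, and every other level named below is a single point on those structures.

That leaves open questions. How much of the barrier belongs to the step, and how much to the level at which it is evaluated? What does a change of basis set do to it, and what does a change of both functional and basis set do?

Take the change of basis set with the same functional: in electronic energy in the gas phase, the change from B3LYP-D3(BJ)/def2-SVP to B3LYP-D3(BJ)/6-31G(d)//B3LYP-D3(BJ)/def2-SVP moves the barrier, counted from the separated molecules, by 0.5 kcal/mol, which counts as about the same. Then the other functional with that second basis set: in electronic energy in the gas phase, the change from B3LYP-D3(BJ)/def2-SVP to M06-2X/6-31G(d)//B3LYP-D3(BJ)/def2-SVP raises the barrier, counted from the separated molecules, by 1.5 kcal/mol.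

Now the heights themselves, in the same sequence of levels. For the geometry's own level the calculation yields a barrier of 14.2 kcal/mol in electronic energy above the separated molecules at B3LYP-D3(BJ)/def2-SVP in the gas phase. The second level has a barrier of 13.7 kcal/mol in electronic energy above the separated molecules at B3LYP-D3(BJ)/6-31G(d)//B3LYP-D3(BJ)/def2-SVP in the gas phase. For the third level the computed value is a barrier of 15.7 kcal/mol in electronic energy above the separated molecules at M06-2X/6-31G(d)//B3LYP-D3(BJ)/def2-SVP in the gas phase.

And what is released once both bonds are closed? The geometry's own level finds a -50.3 kcal/mol reaction energy in electronic energy between the separate, relaxed molecules of the two sides at B3LYP-D3(BJ)/def2-SVP in the gas phase. With the second basis set comes a -50.3 kcal/mol reaction energy in electronic energy between the separate, relaxed molecules of the two sides at B3LYP-D3(BJ)/6-31G(d)//B3LYP-D3(BJ)/def2-SVP in the gas phase. The last level to ask has a -56.3 kcal/mol reaction energy in electronic energy between the separate, relaxed molecules of the two sides at M06-2X/6-31G(d)//B3LYP-D3(BJ)/def2-SVP in the gas phase. Outside that comparison, ωB97M-V/def2-TZVP, which benchmarks usually find more accurate, gives this step a barrier of 20.8 kcal/mol and a reaction energy of -50.1 kcal/mol on the same geometries.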